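What happens to the barrier when the chain on the alkyne is changed and the partner stays as it is?

Start with the one change. The ethoxy member uses the alkyne `C#CCOCC`, and the acetoxymethyl member uses the alkyne `C#CCCOC(C)=O`. Both chains begin with a methylene group attached to the triple bond, and they part at the atom beyond it: an ether oxygen bearing an ethyl group in the ethoxy member, a second methylene in the acetoxymethyl member, and then the oxygen of an acetate ester.

Both alkynes meet the same partner, `O=[C:3]=[C:1](Cl)Cl`. Here is the ethoxy reaction as drawn: `O=[C:3]=[C:1](Cl)Cl.CCOC[C:4]#[CH:7]>>CCOC[C:4]1=[CH:7][C:1](Cl)(Cl)[C:3]1=O`. Read the labels. C1-C7 forms, and C3-C4 forms. C1-C3 drops to a single bond, and C4-C7 drops to a double bond. The product holds a four-membered ring. The acetoxymethyl reaction is drawn in the same way, with its own chain on C4.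

So where does the change stand? C4 gains a bond and carries the chain, and the two chains differ only beyond the methylene group attached to it. The change stands further off, on the C4 side of the alkyne.

That leaves several open questions. How high is each barrier? Which new bond has come further at each transition state? Does anything differ at C4? Where does each step end?

Take the barrier, and settle the terms for it: unless something else is named, barriers are counted from the separated molecules and given in electronic energy, in the gas phase, at ωB97M-V/def2-TZVP//B3LYP-D3(BJ)/def2-SVP. For this pair, going from the acetoxymethyl member to the ethoxy member raises the barrier in electronic energy above the separated molecules at ωB97M-V/def2-TZVP//B3LYP-D3(BJ)/def2-SVP in the gas phase by 2.3 kcal/mol, from 16.7 kcal/mol to 19.0 kcal/mol.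

Now look inside each transition state, and here too the terms come before the findings: the charges are IAO charges and the bond orders are of Wiberg's kind, in the IAO basis, at B3LYP-D3(BJ)/def2-SVP. The chain stands on C4, and C3-C4 is the new bond at that carbon, so ask about that bond and set C1-C7 beside it. How do the two compare in each member? At the transition state of the ethoxy member, C3-C4 is further along than C1-C7. Turning to the other member, C3-C4 is further along than C1-C7 at the transition state of the acetoxymethyl member.

Where on the path do these saddle points stand? The transition state is early in both members. Several other quantities can be set side by side, and the two members are about the same in the mean share of their change in bond order that the two forming bonds have made, the charge on C1, the charge on C3, the charge on C7 and the synchronicity, all at the transition state.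

That leaves the atom carrying the chain. The charge on C4 at the transition state of the ethoxy member, 0.00 e, is more negative than that at the transition state of the acetoxymethyl member, 0.03 e.

And at the end of the path? The reaction energy in electronic energy between the separate, relaxed molecules of the two sides at ωB97M-V/def2-TZVP//B3LYP-D3(BJ)/def2-SVP in the gas phase for the ethoxy member, -54.6 kcal/mol, is higher than that for the acetoxymethyl member, -56.7 kcal/mol.

One more look at the two barriers, this time from the level of the geometries: the barrier in electronic energy above the separated molecules at B3LYP-D3(BJ)/def2-SVP in the gas phase for the ethoxy member, 11.9 kcal/mol, is higher than that for the acetoxymethyl member, 8.4 kcal/mol.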